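In the reaction `COC(=O)[CH-:4][S@@+:7](C)[CH2:2]/[CH:5]=[CH:1]/C1CC1>>COC(=O)[C@@H:4]([S:7]C)[C@@H:1](C1CC1)[CH:5]=[CH2:2]`, the ester group sits on C4, a carbon with a formal negative charge and a direct bond to S7. S7 bears a formal positive charge, a methyl group and the methylene carbon C2. C2 is joined to C5, C5 is double-bonded to C1, and C1 carries the cyclopropyl group. Between the two sides of the drawing, C1-C4 forms and C2-S7 breaks, while C5-C2 rises to a double bond and C1-C5 drops to a single bond. On the right the two formal charges are gone, S7 keeps its methyl group and sits on C4, and C2 has become a methylene end.

As drawn, from left to right, this step is a [2,3]-sigmatropic rearrangement of an allylic sulfonium or ammonium ylide.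

Two questions are open. How high is the saddle point between these two ends of the path? And when one height is quoted for it, what kind of energy is that height counted in?

Unless something else is named, an energy here is an electronic energy at ωB97M-V/def2-TZVP on geometries from B3LYP-D3(BJ)/def2-SVP in the gas phase and a barrier is counted from the minimum at the reactant end of the path. For the bare electronic energy, the calculation gives an 18.5 kcal/mol barrier above the minimum at the reactant end of the path, in electronic energy at ωB97M-V/def2-TZVP//B3LYP-D3(BJ)/def2-SVP in the gas phase. Each further kind of energy refers to the same saddle point and the same minimum. With zero-point energy included, the step has a 17.5 kcal/mol barrier above the minimum at the reactant end of the path, in electronic energy with zero-point energy at ωB97M-V/def2-TZVP//B3LYP-D3(BJ)/def2-SVP in the gas phase. Enthalpy comes next, and the saddle point stands at a 17.4 kcal/mol barrier above the minimum at the reactant end of the path, in enthalpy at ωB97M-V/def2-TZVP//B3LYP-D3(BJ)/def2-SVP in the gas phase.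

Free energy is the following kind. For activation, this quantity is the thermodynamic difference between the transition state and the species that enter it. With the harmonic treatment, the calculation finds a 17.2 kcal/mol barrier above the minimum at the reactant end of the path, in free energy (harmonic, 1 atm) at ωB97M-V/def2-TZVP//B3LYP-D3(BJ)/def2-SVP in the gas phase. Alongside this barrier, going from electronic energy to free energy (harmonic, 1 atm) at B3LYP-D3(BJ)/def2-SVP in the gas phase lowers the barrier, counted from the minimum at the reactant end of the path, by 1.3 kcal/mol.

The treatment of the low modes is a further choice within the free energy. Handled after Grimme, they give a 17.4 kcal/mol barrier above the minimum at the reactant end of the path, in free energy (low modes after Grimme, 1 atm) at ωB97M-V/def2-TZVP//B3LYP-D3(BJ)/def2-SVP in the gas phase.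

The standard state is the remaining choice. For the harmonic treatment, the molar standard state brings a 17.2 kcal/mol barrier above the minimum at the reactant end of the path, in free energy (harmonic, 1 M) at ωB97M-V/def2-TZVP//B3LYP-D3(BJ)/def2-SVP in the gas phase. For the low modes after Grimme, it brings a 17.4 kcal/mol barrier above the minimum at the reactant end of the path, in free energy (low modes after Grimme, 1 M) at ωB97M-V/def2-TZVP//B3LYP-D3(BJ)/def2-SVP in the gas phase.

Where the step leads remains to be stated. The step has a -32.0 kcal/mol reaction energy between the minima at the two ends of the path, in electronic energy at ωB97M-V/def2-TZVP//B3LYP-D3(BJ)/def2-SVP in the gas phase. The calculation also gives a -32.2 kcal/mol reaction energy between the minima at the two ends of the path, in electronic energy at B3LYP-D3(BJ)/def2-SVP in the gas phase.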